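I read the drawing: `CC(=O)[N-:5][N+:1](C)=[CH2:3].COC(=O)C[C:6]#[CH:8]>>COC(=O)C[C:6]1=[CH:8][N:5](C(C)=O)[N:1](C)[CH2:3]1`. On the left, N5 carries an acetyl group and a negative charge. N1, its neighbour, carries a methyl group and a positive charge. N1 is double-bonded to C3, a methylene end. In the other molecule, C8 is the terminal alkyne carbon and bears a hydrogen. C6 carries a methylene group, and that methylene leads to a methyl ester.

Two bonds must form, C3-C6 and N5-C8. C3-N1 drops to a single bond. C6-C8 drops to a double bond. The product holds a five-membered ring. As drawn, from left to right, this step is a 1,3-dipolar cycloaddition of an azomethine imine to an alkyne.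

How high is the climb? I start from the structures alone. The forecaster reasoned that the acetyl group on N5 would spread the negative charge of the dipole. That should make the dipole less reactive and lift the barrier somewhat. The ester should act only weakly from one carbon away. The forecaster concluded that no strong push would come from either side. The barrier should still be clearly accessible. The forecaster argued that two pi bonds would be traded for two sigma bonds. That trade should make the step strongly downhill. Loss of the dipole's acyl stabilisation should trim the energy released a little.

Now I need a number. Unless something else is named, barriers are counted from the separated molecules and given in electronic energy, in the gas phase, at ωB97M-V/def2-TZVP//B3LYP-D3(BJ)/def2-SVP. The calculation gives an 11.1 kcal/mol barrier at ωB97M-V/def2-TZVP//B3LYP-D3(BJ)/def2-SVP in the gas phase, in electronic energy, above the separated molecules. The blind forecast of 16.0 kcal/mol for the barrier in electronic energy above the separated molecules at ωB97M-V/def2-TZVP//B3LYP-D3(BJ)/def2-SVP in the gas phase was 4.9 kcal/mol too high.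

Where do I count from? The two partners can also sit together as a complex, the minimum at the reactant end of the path. Counting from there yields a 16.4 kcal/mol barrier at ωB97M-V/def2-TZVP//B3LYP-D3(BJ)/def2-SVP in the gas phase, in electronic energy, above the complex of the two partners. Counted from the complex of the two partners the barrier in electronic energy at B3LYP-D3(BJ)/def2-SVP in the gas phase is 7.0 kcal/mol higher than counted from the separated molecules. The depth of the complex is no sharp number here: in a double-zeta basis close partners borrow each other's basis functions, and that lowers both the complex and the transition state by a few kcal/mol against the separated molecules.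

Next question: what does the level of theory do? Keeping the structures of the saddle point and of the minima on both sides as B3LYP-D3(BJ)/def2-SVP gave them, the barrier in electronic energy above the separated molecules in the gas phase is 5.4 kcal/mol at B3LYP-D3(BJ)/def2-SVP, 9.8 kcal/mol at B3LYP-D3(BJ)/def2-TZVP, 8.0 kcal/mol at M06-2X/6-31G(d), 11.1 kcal/mol at ωB97X-D/6-311+G(d,p) and 11.1 kcal/mol at ωB97M-V/def2-TZVP. I take the shifts one at a time. In electronic energy in the gas phase, the change from B3LYP-D3(BJ)/def2-SVP to B3LYP-D3(BJ)/def2-TZVP//B3LYP-D3(BJ)/def2-SVP raises the barrier, counted from the separated molecules, by 4.4 kcal/mol. Then, in electronic energy in the gas phase, the change from B3LYP-D3(BJ)/def2-SVP to M06-2X/6-31G(d)//B3LYP-D3(BJ)/def2-SVP raises the barrier, counted from the separated molecules, by 2.6 kcal/mol. The third one: in electronic energy in the gas phase, the change from B3LYP-D3(BJ)/def2-SVP to ωB97X-D/6-311+G(d,p)//B3LYP-D3(BJ)/def2-SVP raises the barrier, counted from the separated molecules, by 5.7 kcal/mol.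

Solvent comes last. At B3LYP-D3(BJ)/def2-SVP, in electronic energy, a conductor-like polarizable continuum model of acetonitrile in place of the gas phase raises the barrier, counted from the separated molecules, by 4.5 kcal/mol. The second model of that solvent follows: at B3LYP-D3(BJ)/def2-SVP, in electronic energy, the SMD (solvation model based on density) continuum model of acetonitrile in place of the gas phase raises the barrier, counted from the separated molecules, by 4.0 kcal/mol. Then comes a second solvent. At B3LYP-D3(BJ)/def2-SVP, in electronic energy, a conductor-like polarizable continuum model of toluene in place of the gas phase raises the barrier, counted from the separated molecules, by 2.5 kcal/mol. Its second model stands beside it: at B3LYP-D3(BJ)/def2-SVP, in electronic energy, the SMD (solvation model based on density) continuum model of toluene in place of the gas phase raises the barrier, counted from the separated molecules, by 2.0 kcal/mol.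

Where does the step lead? The blind forecast of -49.0 kcal/mol for the reaction energy in electronic energy between the separate, relaxed molecules of the two sides at ωB97M-V/def2-TZVP//B3LYP-D3(BJ)/def2-SVP in the gas phase was 17.0 kcal/mol too high. The step delivers a reaction energy of -66.0 kcal/mol at ωB97M-V/def2-TZVP//B3LYP-D3(BJ)/def2-SVP in the gas phase, in electronic energy, between the separate, relaxed molecules of the two sides. The path shows a reaction energy of -57.3 kcal/mol at ωB97M-V/def2-TZVP//B3LYP-D3(BJ)/def2-SVP in the gas phase, in electronic energy, between the minima at the two ends of the path. The same path also carries a reaction energy of -57.7 kcal/mol at B3LYP-D3(BJ)/def2-SVP in the gas phase, in electronic energy, between the minima at the two ends of the path.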